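Look at the drawing: `O=c1c([C@@H](c2[c:8]([O-:9])cc(C)oc2=O)c2ccc(cc2)C(F)(F)F)c(N)n(c(n1C)=O)C.[CH3:5][Cl:7]>>[c:8]1(c([C@@H](c2ccc(C(F)(F)F)cc2)c2c(N)n(C)c(n(C)c2=O)=O)c(=O)oc(C)c1)[O:9][CH3:5].[Cl-:7]`. O9 carries the negative charge and sits on C8. One ring neighbour of C8 is a plain carbon with one hydrogen. The other ring neighbour bears the bulk of the side chain's attachment: a single carbon holding a trifluoromethylphenyl ring and a second ring with an amino group, two methylated nitrogens and two carbonyls. That same neighbour is also joined to the ring carbonyl. The ring itself has six atoms, one of them oxygen, and it carries a methyl group. On the other partner, C5 is a methyl carbon with three hydrogens and Cl7 on it. In the product O9-C5 is a new bond, C5-Cl7 is lost, and Cl7 stands alone as chloride. As drawn, the step is a halide displacement at carbon by an aryloxide.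

I want one number to write down for this step. How high is the barrier? Which kind of energy does that number use, and from where is it counted?

To begin with, the measure is gas-phase electronic energy, from the isolated molecules, except where stated. OrbMol v2 (a neural network potential) produced the energies and geometries. On that convention this step has a barrier of 16.1 kcal/mol in electronic energy above the separate molecules. The path started from a single starting conformer.

Now the kind of energy. In the treatment of low modes after Grimme, each vibration's entropy lies between that of a harmonic oscillator and that of a free rotor, the softer vibrations closer to the rotor, while zero-point energy and enthalpy stay harmonic. Free energy (1 atm, 298 K, low modes after Grimme) in place of electronic energy lifts the barrier from the separate molecules by 12.2 kcal/mol. The same saddle point then carries a barrier of 28.3 kcal/mol in free energy above the isolated molecules.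

And the zero of the count? Two partners offer two choices. The electronic barrier is 6.5 kcal/mol higher from the two partners' complex than from the isolated molecules. The calculation puts that second figure at a barrier of 22.6 kcal/mol in electronic energy above the complex of both partners. The potential imitates ωB97M-V with def2-TZVPD.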